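Where on its path does the saddle point of the step `C1CCC(S[C:4]([O:5][CH2:9][CH:2]=[CH2:8])=[S:6])C1>>C1CCC(S[C:4](=[O:5])[S:6][CH2:8][CH:2]=[CH2:9])C1` lie, and where does that place it among the steps of its class?

The bond to be made is S6-C8 and the bond to be broken is O5-C9. The reactant is built around the central carbon C4, which carries three partners: a double bond to the sulfur S6, a single bond to the oxygen O5, and a single bond to a second sulfur, which bears a cyclopentyl ring. O5 carries an allyl chain. That chain runs from the methylene carbon C9 through C2 to the terminal methylene carbon C8, and the carbon-carbon double bond of the reactant lies in C2-C8. In the product, C4 holds a double bond to O5 and a single bond to S6. The allyl chain now hangs on S6 through C8, and its double bond lies in C9-C2.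

The step drawn here, read from left to right, is a concerted [3,3] rearrangement of an O-allylic thiono compound to the S-allylic thiolo compound.

The atoms that take part run round in the sequence S6, C4, O5, C9, C2, C8. S6-C8 forms, and it joins the sulfur to the carbon that was the terminal one of the chain in the reactant. O5-C9 breaks, and it frees the oxygen from the carbon that becomes the terminal one in the product. In the same step, C4-O5 rises to a double bond and S6-C4 drops to a single bond, while C9-C2 rises to a double bond and C2-C8 drops to a single bond.

As for what is attached at these atoms, the allyl chain bears no substituent. C8 and C9 each carry two hydrogens, and C2 carries one. The one group at the reacting atoms beyond hydrogen is the second sulfur on C4 with its ring, and it stays on C4 on both sides of the arrow. The cyclopentyl ring is a saturated five-membered carbon ring, attached to that sulfur through one ring carbon.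

At the saddle point the six reacting atoms form a ring, and its shape is a boat: they lie roughly as in the boat form of cyclohexane.

A bond's progress is the share made of its change in Wiberg bond order from end to end of the path; the energies, electronic, in the gas phase, at B3LYP-D3(BJ)/def2-SVP, count from the minimum at the reactant end of the path. 26.1 kcal/mol is the barrier, -11.1 kcal/mol the reaction energy. The saddle point in numbers: S6-C8 2.58 Å (bond order 0.31) and O5-C9 1.92 Å (bond order 0.41). 43%: so far, on the mean, the two forming and breaking bonds have come at the saddle point; over 205 steps of the class, computed alike, the median is 42%, and the middle eight tenths run from 40% to 44%: this step lies at the upper edge of that span, within a point of its end. These steps split at their median reaction energy, -11.7 kcal/mol: the more downhill half has its saddle points at a median of 41%, the other half at 43%: 2 points apart, the more downhill half the less far along, but step by step the tie is weak (a correlation of +0.47 between reaction energy and progress; under +0.50): in this class the two halves do not part clearly; this step is of the less downhill half. Beside two other classes computed alike, from the most downhill on, each with its median reaction energy and the median of how far the bonds have come at its saddle points: a 1,5-electrocyclisation of a C-vinyl azomethine ylide, 104 steps: -41.0 kcal/mol, 31%; this step's class, 205 steps: -11.7 kcal/mol, 42%; a 1,5-electrocyclisation of a vinyldiazo compound to a 3H-pyrazole, 81 steps: -4.2 kcal/mol, 41%. Over the steps of this step's class the bond in S6-C8's place is the further along at the saddle point in 0 of every 100, the one in O5-C9's place in 77; in 23 the two are level or no call can be made; in this step O5-C9 is the further along. In this step's class the bonds have come within 2 points of the class's median in eight of ten or more of the steps: so much to allow for on a next step of the class. At the more reliable ωB97M-V/def2-TZVP the median reaction energy for the 1,5-electrocyclisation of a vinyldiazo compound to a 3H-pyrazole would be about -11 kcal/mol in place of -4.2 kcal/mol.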